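I look at the drawing and nothing else: `Cc1cc[c:8]([N:3]=[N+:6]=[N-:4])[n:2]n1>>Cc1cc[c:8]2[n:3][n:6][n:4][n:2]2n1`. The azido group hangs on C8. Its chain runs N3, then N6, then the terminal N4. Right beside C8 stands the ring nitrogen N2. The methyl group stands on the ring carbon next to the second ring nitrogen, so it touches none of the labelled atoms.

The step drawn here, read from left to right, is an azide-tetrazole ring closure.

One bond forms, N2-N4. No bond breaks as drawn. The product carries a five-membered ring fused to the six-membered ring. I have that settled, so I turn to the cost.

How high should the climb be? The forecaster pictured the lone pair of N2 attacking N4 while the azide bends toward the ring. The forecaster reasoned that the main cost would lie in that bending and in reorganising the pi system. It reasoned that the azide stood well placed for the closure. The forecaster thought the electron-poor ring would make N2 a weaker nucleophile and push the barrier up.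

Now the energy of the closure. The forecaster expected the product to profit from the new ring and the new sigma bond. It reasoned that the loss of the azide's delocalisation and a disturbed six-membered ring would take some of that back. It concluded that the closure should release energy.

Time for numbers. Unless something else is named, an energy here is an electronic energy at ωB97M-V/def2-TZVP on geometries from B3LYP-D3(BJ)/def2-SVP in the gas phase, and a barrier is counted from the reactant at its lowest located minimum. For the climb itself, the calculation gives a barrier of 18.6 kcal/mol in electronic energy above the reactant at its lowest located minimum at ωB97M-V/def2-TZVP//B3LYP-D3(BJ)/def2-SVP in the gas phase. The blind forecast of 22.0 kcal/mol for the barrier in electronic energy above the reactant at its lowest located minimum at ωB97M-V/def2-TZVP//B3LYP-D3(BJ)/def2-SVP in the gas phase was 3.4 kcal/mol too high.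

From where do I count? I settle on a second starting point, the minimum at the reactant end of the path. Counted from there, I get a barrier of 18.6 kcal/mol in electronic energy above the minimum at the reactant end of the path at ωB97M-V/def2-TZVP//B3LYP-D3(BJ)/def2-SVP in the gas phase.

Next I keep the structures and change the method. The barrier in electronic energy above the reactant at its lowest located minimum in the gas phase, always with the saddle point and the minima on both sides as optimised at B3LYP-D3(BJ)/def2-SVP, comes to 18.0 kcal/mol at B3LYP-D3(BJ)/def2-SVP, 16.9 kcal/mol at B3LYP/6-31G(d), 20.7 kcal/mol at M06-2X/6-311+G(d,p), 20.1 kcal/mol at ωB97X-D/def2-TZVP and 18.6 kcal/mol at ωB97M-V/def2-TZVP. Now the shifts, one at a time. In electronic energy in the gas phase, the change from B3LYP-D3(BJ)/def2-SVP to B3LYP/6-31G(d)//B3LYP-D3(BJ)/def2-SVP lowers the barrier, counted from the reactant at its lowest located minimum, by 1.1 kcal/mol. Next, in electronic energy in the gas phase, the change from B3LYP-D3(BJ)/def2-SVP to M06-2X/6-311+G(d,p)//B3LYP-D3(BJ)/def2-SVP raises the barrier, counted from the reactant at its lowest located minimum, by 2.7 kcal/mol. And the last one: in electronic energy in the gas phase, the change from B3LYP-D3(BJ)/def2-SVP to ωB97X-D/def2-TZVP//B3LYP-D3(BJ)/def2-SVP raises the barrier, counted from the reactant at its lowest located minimum, by 2.1 kcal/mol.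

Where does the step lead? The calculation arrives at a reaction energy of -11.5 kcal/mol in electronic energy between the minima at the two ends of the path at ωB97M-V/def2-TZVP//B3LYP-D3(BJ)/def2-SVP in the gas phase. I also have a reaction energy of -6.1 kcal/mol in electronic energy between the minima at the two ends of the path at B3LYP-D3(BJ)/def2-SVP in the gas phase. I note a reaction energy of -11.5 kcal/mol in electronic energy between the separate, relaxed molecules of the two sides at ωB97M-V/def2-TZVP//B3LYP-D3(BJ)/def2-SVP in the gas phase. The blind forecast of -4.0 kcal/mol for the reaction energy in electronic energy between the separate, relaxed molecules of the two sides at ωB97M-V/def2-TZVP//B3LYP-D3(BJ)/def2-SVP in the gas phase was 7.5 kcal/mol too high.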